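The ring of five reacting atoms at the transition state of `C1CC1[N+:7](=[CH2:8])[O-:1].CC/[CH:6]=[CH:5]/C=O>>CC[C@H:6]1[O:1][N:7](C2CC2)[CH2:8][C@@H:5]1C=O` runs O1, N7, C8, C5, C6 and back to O1. Three of these atoms come from the nitrone: as drawn, N7 carries the cyclopropyl group and a formal positive charge, O1 carries a formal negative charge, and C8 is a methylene end joined to N7 by a double bond. The other two come from the aldehyde, a chain of five carbons in which C5 and C6 make up the trans double bond. C6 carries an ethyl group and C5 the formyl group. The carbon-oxygen double bond of the formyl group is drawn the same on both sides of the reaction.

Reading across the arrow, C8 and O1, the ends of the three-atom unit of the nitrone, each meet one end of the carbon-carbon double bond. C8 meets C5, the carbon that bears the formyl group, and C8-C5 forms as a new bond. O1 meets C6, the carbon that bears the ethyl group, and O1-C6 forms as a new bond. C8-N7 drops to a single bond, and C5-C6 drops to a single bond. N7-O1 is drawn as a single bond on both sides. The formal charges on N7 and O1 are gone from the product.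

What results is a saturated five-membered ring with oxygen bonded to nitrogen, an isoxazolidine. N7 keeps its cyclopropyl group, C8 is now a ring methylene, and C5 and C6 are stereocentres as drawn, each with one hydrogen. The transition state is endo, with the carbonyl of the formyl group s-trans to the C5-C6 double bond. How high is the barrier to this step?

Each number in a solvent rests on single points at the gas-phase geometries, in electronic energy at B3LYP-D3(BJ)/def2-SVP, and is set against the gas phase; the barrier is counted from the complex of the two partners; up to 0.5 kcal/mol counts as about the same. The calculation gives this cycloaddition a barrier of 11.5 kcal/mol in the gas phase. For acetonitrile, the conductor-like model lowers the barrier by 0.1 kcal/mol; SMD lowers it by 0.4 kcal/mol: both count as about the same as in the gas phase. For toluene, the conductor-like model leaves the barrier unchanged to the tenth of a kcal/mol; SMD leaves it unchanged to the tenth of a kcal/mol: both count as about the same as in the gas phase. Acetonitrile and toluene leave the barrier about where the other does, 0.1 kcal/mol apart, both in the conductor-like model. The charges are IAO charges. The labelled atoms are O1, N7 and C8 of the nitrone and C5 and C6 of the carbon-carbon double bond of the aldehyde: C8-C5 and O1-C6 form, and C8-N7 and C5-C6 each drop to a single bond. Signs aside, the labelled atoms bear 0.31 e less charge at the transition state than at the reactant end of the path. In every 100 steps computed alike whose labelled atoms bear over 0.10 e less charge, signs aside, at the transition state, acetonitrile in the conductor-like model lowers the barrier in 31, raises it in 31 and leaves it about the same in 38: this step belongs to the 38 with about the same barrier; in SMD acetonitrile leaves this step's barrier about the same.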